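`N[CH:5]([CH:10]=[O:14])[CH:8](N)[NH2:1]>>[H]/[N:1]=[CH:8]\N.N/[CH:5]=[CH:10]/[OH:14]` is the first reaction, and `N[CH:2]1[C:9](=O)[O:6][C:11]1=O>>N[CH:2]=[C:9]=O.O=[C:11]=[O:6]` is the second reaction. How does the gap between the barrier for cleaving the open-chain amino aldehyde and the barrier for splitting the four-membered anhydride ring into carbon dioxide and a ketene move on the way from electronic energy to free energy?

Start with the first reaction. The starting material `N[CH:5]([CH:10]=[O:14])[CH:8](N)[NH2:1]` is an open chain of three carbons, and every one of them carries a heteroatom. C10 is the aldehyde carbon, double-bonded to O14 and bearing one hydrogen. Next along the chain comes C5, which carries an amino group, one hydrogen, and the link to C8. C8 is the end of the chain and bears two amino groups and one hydrogen; one of those two nitrogens is N1, and H1 is one of the hydrogens on N1. Going from H1 through N1, C8, C5 and C10 to O14 counts six atoms, and those are the six reacting atoms that close the ring at the transition state. The changes run round that ring. O14-H1 forms, N1-H1 breaks and C8-C5 breaks. C8-N1 rises to a double bond, C5-C10 rises to a double bond, and C10-O14 drops to a single bond. One bond forms and two break, then, and the chain comes apart between C8 and C5. The C8 part leaves as `[H]/[N:1]=[CH:8]\N`, an amidine whose carbon-nitrogen double bond is new. The rest leaves as `N/[CH:5]=[CH:10]/[OH:14]`, in which the aldehyde has become an enol: O14 now carries the former H1, and C5, still holding its amino group, is double-bonded to C10.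

Now the second reaction. The starting material `N[CH:2]1[C:9](=O)[O:6][C:11]1=O` is a ring of four atoms: C2, C9, O6 and C11. C9 and C11 are both carbonyl carbons, each with its own oxygen outside the ring, and O6 bridges them: a cyclic anhydride. C2 is the only ring carbon with hydrogen on it, and it also carries the amino group. C2-C11 breaks and C9-O6 breaks, two ring bonds that share no atom. The two ring bonds that stay are C2-C9, which rises to a double bond, and C11-O6, which rises to a double bond. The count is two bonds that break and none that forms. The four reacting atoms are the ring itself, and that is the ring of four atoms at the transition state. Out come `N[CH:2]=[C:9]=O`, a ketene that keeps the amino group on C2, and `O=[C:11]=[O:6]`, carbon dioxide built from C11, O6 and the oxygen that C11 already carried. None of the three hydrogens changes its partner.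

Put the drawings next to each other. Both starting materials carry an amino group next to a carbonyl carbon, and both fall into two fragments. In both, a carbon-carbon single bond is cut and the amino-bearing carbon ends up in a new carbon-carbon double bond. The differences are several. One substrate is an open chain with three nitrogens and one oxygen, the other a ring with one nitrogen and three oxygens. One passes a hydrogen across while it cleaves, the other moves heavy atoms only. One goes through a ring of six reacting atoms, the other through a ring of four. One gives an amidine and an enol, the other a ketene and carbon dioxide. Read off the two drawings, one or more of the bonds that form or break in the first reaction end at a hydrogen atom, in the second reaction none does; both start from one molecule and end as more than one.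

The level is ωB97M-V/def2-TZVP on geometries from B3LYP-D3(BJ)/def2-SVP in the gas phase throughout; each barrier is counted from the minimum at the reactant end of the path. A frequency calculation at B3LYP-D3(BJ)/def2-SVP gives the zero-point and thermal terms; the temperature is 298.15 K. The barrier of the first reaction, kind by kind, in kcal/mol: 33.0 (electronic energy), 29.8 (with zero-point energy), 29.6 (enthalpy), 30.1 (free energy, harmonic, 1 atm), 30.1 (free energy, low modes after Grimme, 1 M). The second reaction's barrier in kcal/mol: electronic energy 32.4; with zero-point energy 29.9; enthalpy 30.3; free energy (harmonic, 1 atm) 29.2; free energy (low modes after Grimme, 1 M) 29.3. Moving the standard state from 1 atm to 1 M leaves both free-energy barriers as they are: in each reaction one species goes in and one saddle point comes out. What is left of the last step once the standard state is set aside, about -0.1 in the first reaction and about +0.1 kcal/mol in the second, is the low modes' treatment after Grimme.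

For the shift of H1 from N1 to O14, -3.2 kcal/mol is the first reaction's zero-point step; the 320 reactions from one molecule, where a hydrogen goes from nitrogen to oxygen, have a median of -3.6, with the first tenth at -4.7 and the last at -2.2 kcal/mol: it lies between the two tenths. Among cleavages of the four-atom kind, the second reaction's zero-point step, -2.5 kcal/mol, lies between the first and the last tenth of the 2,894 reactions from one molecule with no hydrogen among the atoms whose bonds form or break, whose changing bonds close a ring of four: median -1.9, first and last tenth -3.3 and -0.8 kcal/mol. Side by side, adding zero-point energy moves the first reaction's barrier by -3.2 and the second reaction's by -2.5 kcal/mol: the first reaction's step is the lower by 0.7 kcal/mol. Nine bonds to hydrogen can be counted on the drawn amino aldehyde and three on the anhydride; the first reaction has nine modes above 2,500 cm-1 in the reactant and eight at the saddle point; the second has three and three; in both the first count equals the number of bonds to hydrogen atoms. With N1-H1 the bond to hydrogen that breaks in the amino aldehyde, the modes above 2,500 cm-1 move the first reaction's barrier by -4.9 and the second's by +0.3 kcal/mol: the first reaction's part is the lower by 5.2 kcal/mol; all other modes together move the first's by +1.7 and the second's by -2.8 kcal/mol. Looking past the two cases at hand, as in 78 of 100 pairs of this kind, the reaction with a hydrogen among the atoms whose bonds form or break has the lower zero-point step. The modes above 2,500 cm-1 are the stretches of the bonds to hydrogen; in the first reaction the hydrogen whose bond breaks has no such stretch at the saddle point, and that stretch's zero-point energy comes off the barrier. Back at the opening question on the chain cleavage and the ring cleavage, the first reaction's barrier less the second's is +0.6 kcal/mol in electronic energy and +0.8 kcal/mol in free energy (low modes after Grimme, 1 M): the gap moves by no more than 1.0 kcal/mol.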